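`CO[C:8]([CH:1]=[CH2:9])=[CH2:5].O=C1C[C:2](=[CH2:3])C(=O)O1`

The group that varies here sits directly on a reacting atom: C8, an inner carbon of the diene, bonded to C1 and to the methylene end C5. The other inner carbon, C1, bears a hydrogen and is bonded to the second methylene end, C9. C5 is thus directly bonded to the carbon that bears the group, whereas C1 stands between that carbon and C9. Four dienes are involved: `[CH2:9]=[CH:1][C:8](=[CH2:5])OC` with the methoxy group, `[CH2:9]=[CH:1][C:8](=[CH2:5])C` with the methyl group, `[CH2:9]=[CH:1][C:8](=[CH2:5])Cl` with the chloro group and `[CH2:9]=[CH:1][C:8](=[CH2:5])Br` with the bromo group. As drawn, they fall into three kinds by the atom attached to C8: oxygen in the methoxy member, carbon in the methyl member and a halogen in the chloro and bromo members. In the chloro and bromo members the group is a single atom; in the other two it is a unit of several atoms.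

The partner is the same throughout: `[CH2:3]=[C:2]1CC(=O)OC1=O`, a ring of five atoms holding the anhydride unit, with an exocyclic double bond between C2 and C3. C2 is the ring carbon of that double bond, bonded to one carbonyl carbon of the anhydride and to the ring methylene, whereas C3 is a bare methylene end. The reaction of the methoxy member, `CO[C:8]([CH:1]=[CH2:9])=[CH2:5].O=C1C[C:2](=[CH2:3])C(=O)O1>>CO[C:8]1=[CH:1][CH2:9][C@@:2]2(CC(=O)OC2=O)[CH2:3][CH2:5]1`, carries the labels used throughout this discussion. Two bonds form, C9-C2 and C5-C3, and no bond breaks. C9-C1 and C8-C5 drop to single bonds, C2-C3 drops to a single bond, and C1-C8 rises to a double bond. The reacting atoms C9, C1, C8, C5, C3 and C2 form a ring of six atoms at the transition state. In the product, `CO[C:8]1=[CH:1][CH2:9][C@:2]2([CH2:3][CH2:5]1)CC(=O)OC2=O`, C2 is a spiro carbon shared with the anhydride ring, and C8 stands across the new ring from it. What differs between the members thus lies at one atom of the diene.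

How high does each barrier stand, and what might the group on C8 do to it? The forecaster reasoned that the dienophile was electron-poor, and that the barrier would be set chiefly by how much electron density the group on C8 could push into the diene. It judged that the methoxy group would be the strongest donor through its oxygen lone pair, and that this member should have the lowest barrier. The forecaster expected that the methyl group would donate more weakly and would give a barrier between the methoxy member and the two halogens. The two halogens were thought to withdraw electron density more than they would give back, which should depress the reactivity of the diene. The forecaster argued that chlorine would pull harder on the diene than bromine and, mistakenly, that bromine would return a little more through its lone pairs, which in fact overlap less well with the diene's π system than chlorine's do. On the forecaster's reasoning, bromo should sit slightly below chloro, and chloro should be the highest of the set.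

Energies now enter the discussion. Unless something else is named, an energy here is an electronic energy at ωB97M-V/def2-TZVP on geometries from B3LYP-D3(BJ)/def2-SVP in the gas phase, and a barrier is counted from the separated molecules. The members are compared by their exo transition states, and the endo ones are left out. Concerning the four barriers, the blind forecast that the barriers would rise in the order the methoxy member, the methyl member, the bromo member and the chloro member stays open: the calculation does not settle it: in rising order of the barrier in electronic energy above the separated molecules at ωB97M-V/def2-TZVP//B3LYP-D3(BJ)/def2-SVP in the gas phase: the bromo member, 16.1 kcal/mol, and the chloro member, 16.3 kcal/mol, and the methoxy member, 16.6 kcal/mol, and the methyl member, 16.6 kcal/mol, about the same. Those values span a range of 0.5 kcal/mol between the lowest and the highest value of the barrier in electronic energy above the separated molecules at ωB97M-V/def2-TZVP//B3LYP-D3(BJ)/def2-SVP in the gas phase in the series.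

Which other quantity differs from member to member? The reaction energy comes next: it compares the two sides of the reaction and says nothing about the path between them. In rising order of the reaction energy in electronic energy between the separate, relaxed molecules of the two sides at ωB97M-V/def2-TZVP//B3LYP-D3(BJ)/def2-SVP in the gas phase: the bromo member, -48.8 kcal/mol, and the methoxy member, -48.5 kcal/mol, and the methyl member, -48.5 kcal/mol, about the same; the chloro member, -47.2 kcal/mol. The structures at the saddle points remain to be read, and one definition is due at this point. The charges are IAO charges and the bond orders are of Wiberg's kind, in the IAO basis, at B3LYP-D3(BJ)/def2-SVP.

Where along the path does each saddle point stand? The transition state is early in all four members. The two new bonds can be taken one at a time. Start with the new bond at C9, the end of the diene set apart from C8 by C1. In rising order of the length of C9-C2 at the transition state: the bromo member, 2.55 Å, and the chloro member, 2.56 Å, and the methyl member, 2.56 Å, about the same; the methoxy member, 2.66 Å. Then comes the new bond at C5, the end directly bonded to the carbon that bears the group. In rising order of the length of C5-C3 at the transition state: the methoxy member, 1.99 Å; the bromo member, 2.05 Å, and the chloro member, 2.05 Å, and the methyl member, 2.07 Å, about the same. How do the two new bonds stand relative to each other inside one member? C5-C3 is further along than C9-C2 at the transition state of the methoxy member, and at the transition state of the methyl member, C9-C2 is less advanced than C5-C3. The halogen members complete the set: C5-C3 is further along than C9-C2 at the transition state of the chloro member, and at the transition state of the bromo member, C9-C2 is less advanced than C5-C3.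

Charges give another contrast between the members, at the atoms that carry the new bonds. C5 is the diene carbon bonded to C8. In rising order of the charge on C5 at the transition state: the methoxy member, -0.31 e; the chloro member, -0.26 e, and the bromo member, -0.25 e, and the methyl member, -0.25 e, about the same. C2, the carbon of the partner that bears the anhydride carbonyl, is the atom that meets C9. In rising order of the charge on C2 at the transition state: the methoxy member, -0.12 e; the methyl member, -0.09 e, and the bromo member, -0.08 e, and the chloro member, -0.08 e, about the same.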